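Question: what numbers may be quoted as the barrier of the cycloaddition `CC(=O)[C:7]#[N+:6][O-:4].NC(=O)[CH:1]=[CH2:8]>>CC(=O)[C:7]1=[N:6][O:4][CH2:8][C@@H:1]1C(N)=O`, and what separates them?

The bonds change within a ring of five atoms at the transition state: C7, N6 and O4 of `CC(=O)[C:7]#[N+:6][O-:4]`, and C1 and C8 of `[CH2:8]=[CH:1]C(N)=O`. C7-C1 forms and O4-C8 forms, which closes the ring of `CC(=O)[C:7]1=[N:6][O:4][CH2:8][C@@H:1]1C(N)=O`. C1-C8 drops to a single bond, and N6-C7 drops from a triple to a double bond. The acetyl group stays on C7 and the amide group stays on C1. There is one saddle point, yet two things are open. How high does it stand in each kind of energy? And from which starting point is the height counted?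

For the reference convention, the level is ωB97M-V/def2-TZVP//B3LYP-D3(BJ)/def2-SVP in the gas phase and the energies are given in electronic energy, unless something else is named; a barrier is counted from the separated molecules. On that footing the calculation gives a barrier in electronic energy above the separated molecules at ωB97M-V/def2-TZVP//B3LYP-D3(BJ)/def2-SVP in the gas phase that comes to 7.1 kcal/mol.

Now the kind of energy, one correction at a time. Vibrations at rest enter next, and the result is a barrier in electronic energy with zero-point energy above the separated molecules at ωB97M-V/def2-TZVP//B3LYP-D3(BJ)/def2-SVP in the gas phase that comes to 8.4 kcal/mol. With thermal terms the computed value is a barrier in enthalpy above the separated molecules at ωB97M-V/def2-TZVP//B3LYP-D3(BJ)/def2-SVP in the gas phase that comes to 7.6 kcal/mol. The free energy of activation is the difference in free energy between the transition state and the chosen starting point, and it is the quantity that enters the rate constant. Here it appears as a barrier in free energy (harmonic, 1 atm) above the separated molecules at ωB97M-V/def2-TZVP//B3LYP-D3(BJ)/def2-SVP in the gas phase that comes to 21.7 kcal/mol. How does the treatment of the low modes show? It leads to a barrier in free energy (low modes after Grimme, 1 atm) above the separated molecules at ωB97M-V/def2-TZVP//B3LYP-D3(BJ)/def2-SVP in the gas phase that comes to 22.1 kcal/mol. What does the standard state do? With harmonic modes the saddle point shows a barrier in free energy (harmonic, 1 M) above the separated molecules at ωB97M-V/def2-TZVP//B3LYP-D3(BJ)/def2-SVP in the gas phase that comes to 19.8 kcal/mol. On the geometry level alone, going from electronic energy to free energy (harmonic, 1 M) at B3LYP-D3(BJ)/def2-SVP in the gas phase raises the barrier, counted from the separated molecules, by 12.8 kcal/mol.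

Now the starting point of the count. The two partners can meet in a complex ahead of the saddle point, and this complex is a zero of its own. Counted from there, the optimised structures yield a barrier in electronic energy above the complex of the two partners at ωB97M-V/def2-TZVP//B3LYP-D3(BJ)/def2-SVP in the gas phase that comes to 12.4 kcal/mol. The free energy from the same zero is a barrier in free energy (harmonic, 1 M) above the complex of the two partners at ωB97M-V/def2-TZVP//B3LYP-D3(BJ)/def2-SVP in the gas phase that comes to 15.8 kcal/mol. How far apart do the two zeros lie on the geometry level? There, counted from the complex of the two partners the barrier in electronic energy at B3LYP-D3(BJ)/def2-SVP in the gas phase is 8.9 kcal/mol higher than counted from the separated molecules. The depth of the complex is no sharp number here: in a double-zeta basis close partners borrow each other's basis functions, and that lowers both the complex and the transition state by a few kcal/mol against the separated molecules.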